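Notes to self, reading the groups off the drawing: `CC[C:8](=O)[N:9](C)/[CH:3]=[N:4]/C1OCCO1>>CC[C:8](=O)[N:4](C1OCCO1)/[CH:3]=[N:9]/C`. The step drawn here, read from left to right, is a 1,3-shift of an acyl group between the two nitrogens of an amidine.

The reactant is an acylated amidine with three different kinds of group around its nitrogen-carbon-nitrogen unit. N9 carries a methyl group, C3 and the propanoyl group, which is attached through its carbonyl carbon C8. C8 carries the carbonyl oxygen and an ethyl group. C3 is the one carbon between the two nitrogens; it bears a single hydrogen and is double-bonded to N4. N4 has one further substituent, a dioxolane, a five-membered ring with two oxygens and three carbons. The attachment point is the ring carbon between the two oxygens.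

Four bonds are in play. C8-N9 breaks and C8-N4 forms as a new bond. N9-C3 rises to a double bond, and C3-N4 drops to a single bond. What is new in the product, an isomer of the reactant: N4 now bears the propanoyl group, and N9 is left with its methyl group and the double bond to C3.

Barriers from the reactant at its lowest located minimum, in electronic energy, in the gas phase, on geometries optimised at B3LYP-D3(BJ)/def2-SVP. Between B3LYP/def2-SVP and B3LYP-D3(BJ)/def2-SVP this step's barrier moves by -1.9 kcal/mol: from 39.0 kcal/mol to 37.1 kcal/mol. In its class 86 steps are computed alike, median move -0.2 kcal/mol; between -1.0 kcal/mol and +0.7 kcal/mol fall eight of ten moves: this step lies under the lower end of that span. The class's median move is small, -0.2 kcal/mol, so it is the allowance that counts; for a next step of this class computed alike, add the class's median to its barrier at B3LYP/def2-SVP and allow 0.9 kcal/mol either way for the barrier at B3LYP-D3(BJ)/def2-SVP: of the steps counted, eight of ten or more bear that out. Left as they are, this step's two barriers are 1.9 kcal/mol apart; after the median is added the sum, 38.8 kcal/mol, stands 1.7 kcal/mol away, outside the allowance. The 86 steps counted do not include this step.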